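`C[Si](C)(C)C[C@@H:5]1[CH:7]=[CH:4][CH2:8][O:2][S@@:3]1=O`

C5-S3 and C8-O2 are the bonds to watch in `C[Si](C)(C)C[C@@H:5]1[CH:7]=[CH:4][CH2:8][O:2][S@@:3]1=O>>C[Si](C)(C)C/[CH:5]=[CH:7]\[CH:4]=[CH2:8].O=[S:3]=[O:2]`. As drawn, from left to right, this step is a retro-hetero-Diels-Alder loss of sulfur dioxide from a sultine to a diene. The left side is one molecule, `C[Si](C)(C)C[C@@H:5]1[CH:7]=[CH:4][CH2:8][O:2][S@@:3]1=O`, with a ring of six atoms running C5, C7, C4, C8, O2, S3. C5 carries one hydrogen and a trimethylsilylmethyl group, and it is bonded to S3. S3 holds O2 in the ring and has a further oxygen outside the ring, doubly bonded. C7 and C4 each carry one hydrogen and share the ring's double bond. C8 is a methylene carbon bonded to O2. C5 and S3 are both drawn as stereocentres. The right side is two molecules. One is the open-chain diene `[CH2:8]=[CH:4]/[CH:7]=[CH:5]\C[Si](C)(C)C`, with C8 as its methylene end and the trimethylsilylmethyl group on C5 drawn cis to the vinyl end. The other is sulfur dioxide, `O=[S:3]=[O:2]`, built from S3, O2 and the outer oxygen. Bond by bond: C5-S3 breaks and C8-O2 breaks. C5-C7 rises to a double bond. C4-C8 rises to a double bond. C7-C4 drops to a single bond. O2-S3 rises to a double bond. All energies are electronic energies in the gas phase; each reaction energy is taken between the separate, relaxed molecules of the two sides; one set of geometries, optimised at B3LYP-D3(BJ)/def2-SVP, serves both levels. This step's reaction energy is 14.1 kcal/mol at B3LYP-D3(BJ)/def2-SVP and 2.4 kcal/mol at B3LYP-D3(BJ)/def2-TZVP, a shift of -11.7 kcal/mol. Over 326 counted steps of this class, the median shift is -10.8 kcal/mol, with eight of ten between -11.6 kcal/mol and -10.1 kcal/mol; this step is among those counted and lies under that span. For a further step of this class, the estimate of the reaction energy at B3LYP-D3(BJ)/def2-TZVP is the value at B3LYP-D3(BJ)/def2-SVP less 10.8 kcal/mol, give or take 0.8 kcal/mol (how far the span above reaches from its median); the margin tells how well the one level can stand in for the other in this class, not how accurate either is. This step by the rule: 14.1 kcal/mol less 10.8 kcal/mol comes to 3.3 kcal/mol, against 2.4 kcal/mol at B3LYP-D3(BJ)/def2-TZVP, a gap of 0.9 kcal/mol, outside the margin.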